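Start with the bonds, which the labels in `C[C:9](=[CH2:4])[CH-:2][N+:5](c1ccc(Br)cc1)=[CH2:1]>>C[C:9]1=[CH:2][N:5](c2ccc(Br)cc2)[CH2:1][CH2:4]1` name. C1-C4 is the one bond that forms, and it joins the two methylene ends: C1 sits on N5, and C4 sits on C9. Nothing breaks outright, but the double bonds have to move. N5-C1 drops to a single bond, C9-C4 drops to a single bond, and C2-C9 rises to a double bond. The step drawn here, read from left to right, is a 1,5-electrocyclisation of a C-vinyl azomethine ylide.

Now for what sits around the reacting atoms. N5 carries the formal plus charge and a para-bromophenyl ring. C2 carries the formal minus charge and one hydrogen, and it lies between N5 and C9. C9 bears a methyl group. C1 and C4 each have two hydrogens and no other substituent. The product, `CC1=CN(c2ccc(Br)cc2)CC1`, is a five-membered ring with one nitrogen in it.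

For the numbers that come next, the bond orders are of Wiberg's kind, in the IAO basis and the charges are IAO charges, at B3LYP-D3(BJ)/def2-SVP. A chemist looking at this drawing has a short list of questions. How close are C1 and C4 at the transition state? How far has the new bond come there, and where do the three other bonds stand? Do the methylene ends change in charge as they approach? How high is the climb, and where does the step end?

The calculated saddle point has a C1-C4 distance of 2.52 Å at the transition state, and the closed ring has a C1-C4 distance of 1.55 Å at the product end of the path. The new bond shows a C1-C4 bond order of 0.42 at the transition state, and C1-C4 stands at 30% of its change in bond order. The three shifting bonds show a C2-C9 bond order of 1.45, an N5-C1 bond order of 1.27 and a C9-C4 bond order of 1.44. This is an early transition state. Along the path the bonds change in one stage.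

Next, the charges on the two ends. The methylene end on N5 carries a charge of -0.34 e on C1 at the reactant end of the path, then a charge of -0.28 e on C1 at the transition state. The methylene end on C9 carries a charge of -0.36 e on C4 at the reactant end of the path, then a charge of -0.35 e on C4 at the transition state.

That leaves the energy. Unless something else is named, an energy here is an electronic energy at ωB97M-V/def2-TZVP on geometries from B3LYP-D3(BJ)/def2-SVP in the gas phase, and a barrier is counted from the minimum at the reactant end of the path. Closing the ring takes an 8.1 kcal/mol barrier in electronic energy above the minimum at the reactant end of the path at ωB97M-V/def2-TZVP//B3LYP-D3(BJ)/def2-SVP in the gas phase. The step finishes with a -50.1 kcal/mol reaction energy in electronic energy between the minima at the two ends of the path at ωB97M-V/def2-TZVP//B3LYP-D3(BJ)/def2-SVP in the gas phase.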